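In `COC(=O)Oc1ccc([C:7]#[N+:5][S-:2])cc1.[CH:8]#[CH:6]>>COC(=O)Oc1ccc(-[c:7]2[n:5][s:2][cH:6][cH:8]2)cc1`, two bonds have to be made, C7-C8 and S2-C6. The step drawn here, read from left to right, is a 1,3-dipolar cycloaddition of a nitrile sulfide to an alkyne. The nitrile sulfide `COC(=O)Oc1ccc([C:7]#[N+:5][S-:2])cc1` offers C7 and S2 at the two ends of its chain of three atoms, C7, N5 and S2. The alkyne `[CH:8]#[CH:6]` offers its two carbons, C8 and C6. No atom leaves either molecule. The triple bonds C7-N5 and C8-C6 both remain as ring bonds in `COC(=O)Oc1ccc(-[c:7]2[cH:8][cH:6][s:2][n:5]2)cc1`, a five-membered ring of one sulfur, one nitrogen and three carbons, with the aryl group on C7.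

At which level were these structures found? The saddle point and the minima on both sides were optimised at B3LYP-D3(BJ)/def2-SVP, and every other level named here is a single point on those geometries. The level is B3LYP-D3(BJ)/def2-SVP in the gas phase and the energies are given in electronic energy, unless something else is named; a barrier is counted from the separated molecules.

Two questions are open. How far does the barrier of this one saddle point differ from level to level, and how high is it at each?

Start with a change of basis set alone, which is what B3LYP-D3(BJ)/6-31G(d) brings. Set against B3LYP-D3(BJ)/def2-SVP, B3LYP-D3(BJ)/6-31G(d)//B3LYP-D3(BJ)/def2-SVP moves the barrier, counted from the separated molecules, by 0.3 kcal/mol, which counts as about the same, both in electronic energy in the gas phase. What of B3LYP/6-31G(d), on that basis set? Set against B3LYP-D3(BJ)/def2-SVP, B3LYP/6-31G(d)//B3LYP-D3(BJ)/def2-SVP raises the barrier, counted from the separated molecules, by 5.5 kcal/mol, both in electronic energy in the gas phase. The third level to set beside the geometry's own is PBE0-D3(BJ)/def2-TZVP, a different functional on a different basis set. Set against B3LYP-D3(BJ)/def2-SVP, PBE0-D3(BJ)/def2-TZVP//B3LYP-D3(BJ)/def2-SVP moves the barrier, counted from the separated molecules, by 0.6 kcal/mol, which counts as about the same, both in electronic energy in the gas phase.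

Now the barriers themselves, in the same order, beginning where the geometries were found. The saddle point carries a 6.5 kcal/mol barrier in electronic energy above the separated molecules at B3LYP-D3(BJ)/def2-SVP in the gas phase. Next in the series stands a 6.2 kcal/mol barrier in electronic energy above the separated molecules at B3LYP-D3(BJ)/6-31G(d)//B3LYP-D3(BJ)/def2-SVP in the gas phase. Then comes a 12.0 kcal/mol barrier in electronic energy above the separated molecules at B3LYP/6-31G(d)//B3LYP-D3(BJ)/def2-SVP in the gas phase. The series closes with a 7.1 kcal/mol barrier in electronic energy above the separated molecules at PBE0-D3(BJ)/def2-TZVP//B3LYP-D3(BJ)/def2-SVP in the gas phase.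

What energy lies between the two sides of the step? Taken in the same order again, the calculation assigns the step a -82.5 kcal/mol reaction energy in electronic energy between the separate, relaxed molecules of the two sides at B3LYP-D3(BJ)/def2-SVP in the gas phase. Next in the series stands a -83.7 kcal/mol reaction energy in electronic energy between the separate, relaxed molecules of the two sides at B3LYP-D3(BJ)/6-31G(d)//B3LYP-D3(BJ)/def2-SVP in the gas phase. Then comes a -77.6 kcal/mol reaction energy in electronic energy between the separate, relaxed molecules of the two sides at B3LYP/6-31G(d)//B3LYP-D3(BJ)/def2-SVP in the gas phase. The series closes with a -92.7 kcal/mol reaction energy in electronic energy between the separate, relaxed molecules of the two sides at PBE0-D3(BJ)/def2-TZVP//B3LYP-D3(BJ)/def2-SVP in the gas phase.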